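`CC/[CH:1]=[N+:4](/C)[O-:3].C[Se][CH:8]=[CH2:9]>>CC[C@@H:1]1[N:4](C)[O:3][C@H:8]([Se]C)[CH2:9]1`

`CC/[CH:1]=[N+:4](/C)[O-:3].C[CH:8]=[CH2:9]>>CC[C@@H:1]1[N:4](C)[O:3][C@H:8](C)[CH2:9]1`

The two reactions drawn here belong to one class: read from left to right, each is a 1,3-dipolar cycloaddition of a nitrone to an alkene.

A single group separates the two structures: C8 of the alkene carries a methylseleno group in the methylseleno member and a methyl group in the methyl member. The nitrone is common to both reactions. Its C1 bears an ethyl group and one hydrogen and is double-bonded to N4; N4 bears a methyl group and the formal positive charge; O3, bonded to N4, holds the formal negative charge. The alkene in each member is a terminal one, with C9 as its methylene end and C8 as the carbon that bears the varied group. Two bonds form in each reaction, C1-C9 and O3-C8, and no bond breaks. C1-N4 drops to a single bond, and C9-C8 drops to a single bond. The varied group therefore stands directly on a reacting atom: C8 is the carbon that receives the new bond to O3. Each product is an isoxazolidine, a neutral five-membered ring of O3, N4, C1, C9 and C8, with the ethyl group on C1, the methyl group on N4 and the varied group on C8, and each is drawn with a defined configuration at C1 and C8.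

The geometries come from the gas phase for both media; a barrier means, for both members, the height above the separated molecules; electronic energy and the level B3LYP-D3(BJ)/def2-SVP apply to every barrier here; which barrier is the lower is said only for gaps over 1.0 kcal/mol.

In the gas phase one finds a barrier of 7.0 kcal/mol for the methylseleno member and of 8.5 kcal/mol for the methyl member: the two lie 1.5 kcal/mol apart, and the methylseleno member has the lower barrier.

The barriers in a conductor-like polarizable continuum model of toluene are 9.0 kcal/mol for the methylseleno member and 10.1 kcal/mol for the methyl member; the gap is 1.1 kcal/mol, and the lower barrier is the methylseleno member's.

The change from the gas phase to the conductor-like model of toluene moves the methylseleno member's barrier by +2.0 kcal/mol and the methyl member's by +1.6 kcal/mol: the gap (the methyl member's barrier less the methylseleno member's) goes from +1.5 kcal/mol to +1.1 kcal/mol and so moves by 0.4 kcal/mol.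

Taking the counted pairs of the class together, 348 pairs of 443 reactions, barriers move by 1.7 kcal/mol in the median, gaps by 0.3 kcal/mol, each taken without its sign; in eight of ten pairs the gap moves by 0.5 kcal/mol at most; of the 252 pairs with a called gap in the gas phase the order is the same in the conductor-like model of toluene for 236, the other way round for none and too close to call for 16; this pair is among those counted.

When a further pair of the class is taken up, the gap in the gas phase stands for the gap in the conductor-like model of toluene, give or take 0.5 kcal/mol in eight cases of ten; the barriers themselves move at least twice as far: 1.7 kcal/mol in the median against 0.3 kcal/mol; how true the continuum model is lies outside these numbers.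

Here the gap moves by 0.4 kcal/mol, which is within the allowance of 0.5 kcal/mol; and the order stands: the lower barrier is the methylseleno member's in the gas phase and in the conductor-like model of toluene.

How often such an estimate holds was counted on some computed cases of the class; for further cases it may hold less often.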